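On the left of `CC(=O)[C:2]#[N+:8][S-:9].CCC[C:7]#[N:6]>>CCC[c:7]1[s:9][n:8][c:2](C(C)=O)[n:6]1`, an acetyl group sits directly on C2 and a propyl group directly on C7. The step drawn here, read from left to right, is a 1,3-dipolar cycloaddition of a nitrile sulfide to a nitrile.

The nitrile sulfide `CC(=O)[C:2]#[N+:8][S-:9]` has three reacting atoms in a row: C2 is triple-bonded to N8, and N8 is singly bonded to S9. N8 carries a formal plus charge and S9 a formal minus charge, and S9 is the end of the molecule, with nothing else attached. C2 carries no hydrogen. Its one other neighbour is the carbonyl carbon of the acetyl group, and that carbonyl carbon bears a methyl group. The nitrile `CCC[C:7]#[N:6]` is uncharged as drawn. Its C7 is triple-bonded to N6, N6 is the end of the chain, and on the other side of C7 stands the methylene end of the propyl group. Neither C7 nor N6 bears a hydrogen.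

Two bonds form in this step. C2-N6 forms, joining the carbon that holds the acetyl group to the nitrile nitrogen. S9-C7 forms, joining the sulfur to the carbon that holds the propyl group. C2-N8 and N6-C7 are drawn as triple bonds on the left; on the right, each can be written as a double bond in the ring. No bond breaks. The sulfur-nitrogen link of the nitrile sulfide stays, and the acetyl and propyl groups come through untouched.

The product, `CCC[c:7]1[n:6][c:2](C(C)=O)[n:8][s:9]1`, is a new five-membered ring of S9, N8, C2, N6 and C7, with no formal charge left on any atom. C2 now bears the acetyl group between two ring nitrogens, and C7 bears the propyl group between N6 and S9.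

On geometries from B3LYP-D3(BJ)/def2-SVP throughout: electronic energies in the gas phase, with barriers from the separated molecules. This step's barrier is 8.9 kcal/mol at B3LYP/def2-SVP and 2.6 kcal/mol at B3LYP-D3(BJ)/def2-SVP: it moves by -6.3 kcal/mol. Among the 30 steps of its class computed alike the median move is -6.5 kcal/mol; between -7.0 kcal/mol and -5.8 kcal/mol lie eight of ten: this step lies inside that span. What to allow for on a next step of this class computed alike: 0.7 kcal/mol around the barrier at B3LYP/def2-SVP with the class's median added, as in eight of ten or more of these steps. This step's own sum, 2.4 kcal/mol, misses its barrier at B3LYP-D3(BJ)/def2-SVP by 0.2 kcal/mol: within the allowance; without the median added the miss is 6.3 kcal/mol; this step is one of the 30 steps counted.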